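The reactant end of the path holds two molecules, the alkyne `C[C:8]#[CH:2]` and the borane `c1coc(O[BH:4]Oc2ccco2)c1`. In the alkyne, C2 and C8 are joined by a triple bond; C2 is the terminal carbon and bears one hydrogen, and C8 bears the methyl group. In the borane, B4 carries three substituents: H4 and two oxygen atoms, each of which leads on to a furan ring. Neither molecule has a formal charge. The labels follow these atoms through the step, written in full as `C[C:8]#[CH:2].c1coc(O[BH:4]Oc2ccco2)c1>>C/[CH:8]=[CH:2]/[B:4](Oc1ccco1)Oc1ccco1`.

As drawn, from left to right, this step is a hydroboration of an alkyne by a free monomeric borane, boron and hydrogen adding to one side over four centres.

The drawing fixes the bookkeeping. C2-B4 forms, so boron ends up on the terminal carbon. C8-H4 forms, so the internal carbon takes over the hydrogen that boron held. B4-H4 breaks. Two bonds form and one breaks, and C2-C8 is drawn triple on the left and double on the right. On the product side, C8 carries the methyl group and the former H4, C2 carries B4 and its own hydrogen, and both oxygen atoms stay on B4. The drawing names the bonds and leaves open the energies, the place of the transition state and the sequence of the changes.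

For the path itself, two conventions hold. Unless the sentence names something else, read every energy as electronic energy at B3LYP-D3(BJ)/def2-SVP in the gas phase and every barrier as measured from the complex of the two partners. The bond orders are of Wiberg's kind, in the IAO basis.

The atoms to watch on the climb are C2 and B4, then C8 and H4. At 3% of the stretch of the path in which the bonds change, the electronic energy at B3LYP-D3(BJ)/def2-SVP in the gas phase is 9.2 kcal/mol above the complex of the two partners, with C2-B4 at 2.24 Å (bond order 0.19), C8-H4 at 2.43 Å (0.00), B4-H4 at 1.20 Å (0.94).

At which point of the stretch does the transition state lie? The transition state is reached at 40% of the stretch of the path in which the bonds change. How high does that saddle point stand? In the calculation the climb to it comes out as a 24.8 kcal/mol barrier at B3LYP-D3(BJ)/def2-SVP in the gas phase, in electronic energy, above the complex of the two partners. Beside it stands a 26.4 kcal/mol barrier at ωB97M-V/def2-TZVP//B3LYP-D3(BJ)/def2-SVP in the gas phase, in electronic energy, above the complex of the two partners.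

How far have the three changing bonds come there? At the transition state the three forming and breaking bonds stand, on average, at 36% of their change in bond order; under 40% counts as early and over 60% as late, so it is early; the per cent of the stretch measures something else, the place on the way. Between C2-B4 and C8-H4, which has come further at the transition state? C2-B4 is further along than C8-H4 at the transition state. And how do C2-B4 and B4-H4 compare there? At the transition state, B4-H4 is less advanced than C2-B4.

Do the bonds change together or one after the other? Along the path C8-H4 lags behind C2-B4, and along the path B4-H4 lags behind C2-B4. The path runs in one stage.

The bonds to read next are C8-H4 and B4-H4, with C2-B4 beside them. At 97% of the stretch of the path in which the bonds change, the electronic energy at B3LYP-D3(BJ)/def2-SVP in the gas phase is 14.3 kcal/mol below the complex of the two partners, with C2-B4 at 1.54 Å (bond order 0.97), C8-H4 at 1.11 Å (0.89), B4-H4 at 2.01 Å (0.04).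

The point at 97% of that stretch is not the path's end: its energy stands 30.5 kcal/mol above the minimum at the product end of the path. The calculation gives a -44.8 kcal/mol reaction energy at B3LYP-D3(BJ)/def2-SVP in the gas phase, in electronic energy, between the minima at the two ends of the path.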